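`C[N+:5]([C-:7](CC#N)[CH:4]=[CH2:3])=[CH2:2]`

Which bond has to be made, and which has to be broken, for C2 and C3 to join in `C[N+:5]([C-:7](CC#N)[CH:4]=[CH2:3])=[CH2:2]>>C[N:5]1[C:7](CC#N)=[CH:4][CH2:3][CH2:2]1`? As drawn, from left to right, this step is a 1,5-electrocyclisation of a C-vinyl azomethine ylide. The reactant is an open chain with formal charges on neighbouring atoms: N5 bears the plus charge and C7 the minus charge. N5 also carries a methyl group and a double bond to C2, a methylene end. C7 also carries a cyanomethyl group and C4, which has one hydrogen and a double bond to C3, the other methylene end. The product is a neutral ring of five atoms. Its atoms run N5, C2, C3, C4, C7. C2-C3 forms as the one new bond, joining the two methylene ends. No atom leaves its partner, and no bond is lost outright. N5-C2 drops to a single bond, C4-C3 drops to a single bond, and C7-C4 rises to a double bond. The comparison is of electronic energies in the gas phase; reaction energies are differences between the reactant and the product, each at its lowest located minimum; the geometries come from B3LYP-D3(BJ)/def2-SVP and stay the same at both levels. This step's reaction energy reads -39.7 kcal/mol at B3LYP-D3(BJ)/def2-SVP and -47.3 kcal/mol at ωB97M-V/def2-TZVP; that is a shift of -7.6 kcal/mol. For this class (124 counted steps), the shift has its median at -6.4 kcal/mol; -8.1 kcal/mol to -3.9 kcal/mol holds eight of ten; this step, one of those counted, lies inside that span. For a further step of this class, the estimate of the reaction energy at ωB97M-V/def2-TZVP is the value at B3LYP-D3(BJ)/def2-SVP less 6.4 kcal/mol, usually to within 2.5 kcal/mol, as far as that span reaches from the median; that margin is on the change of level alone. This step by the rule: -39.7 kcal/mol less 6.4 kcal/mol comes to -46.1 kcal/mol, where ωB97M-V/def2-TZVP gives -47.3 kcal/mol; 1.2 kcal/mol apart, inside the margin.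

How often such an estimate holds was counted on some computed cases of the class; for further cases it may hold less often.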